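Student: A paper quotes one barrier for this hydrogen shift, so how does that number depend on the level that is named beside it?

Start with the structures, and leave the numbers until we need them. The reactant is `[H]/N=C1\OC[C@]12[NH:5][CH2:3]2`. It holds two rings that share a single carbon atom. One is a three-membered ring made of that shared carbon, the nitrogen N5 and the carbon C3. The other is a four-membered ring that contains an oxygen atom, a methylene group and a carbon bearing an exocyclic imine group. N5 carries one hydrogen as drawn. C3 is a methylene carbon, and H3 is one of its two hydrogens. C3 and N5 are direct neighbours in the small ring.

Now look at the product, `[H]/N=C1\OC[C@]12[NH2+:5][CH-:3]2`. The skeleton is unchanged. H3 has moved to the neighbouring atom: C3-H3 breaks and N5-H3 forms. N5 now bears two hydrogens and a formal positive charge, while C3 keeps one hydrogen and carries a formal negative charge. The whole step reads `[H]/N=C1\OC[C@]12[NH:5][CH2:3]2>>[H]/N=C1\OC[C@]12[NH2+:5][CH-:3]2`.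

The saddle point and the minima on either side of it were optimised at B3LYP-D3(BJ)/def2-SVP, and the other two levels are single points on those structures. Two questions are open. What does going to each of the other levels do to the barrier? And how high is the barrier at each of them?

A word on conventions comes in here: energies are given in electronic energy at B3LYP-D3(BJ)/def2-SVP in the gas phase, unless something else is named, and a barrier is counted from the minimum at the reactant end of the path.

The shifts come ahead of the barriers. Going from B3LYP-D3(BJ)/def2-SVP to M06-2X/def2-TZVP//B3LYP-D3(BJ)/def2-SVP, in electronic energy in the gas phase, raises the barrier, counted from the minimum at the reactant end of the path, by 1.5 kcal/mol. For the remaining level, going from B3LYP-D3(BJ)/def2-SVP to ωB97M-V/def2-TZVP//B3LYP-D3(BJ)/def2-SVP, in electronic energy in the gas phase, moves the barrier, counted from the minimum at the reactant end of the path, by 1.0 kcal/mol, which counts as about the same.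

Then the barriers themselves, in the same order of levels: with the saddle point and the minima on both sides kept as optimised at B3LYP-D3(BJ)/def2-SVP, the barrier in electronic energy above the minimum at the reactant end of the path in the gas phase comes to 67.0 kcal/mol at B3LYP-D3(BJ)/def2-SVP, 68.5 kcal/mol at M06-2X/def2-TZVP and 66.0 kcal/mol at ωB97M-V/def2-TZVP.

The reaction energy is a separate matter, since it compares the two minima of the path. At the geometry's own level the calculation finds a 52.0 kcal/mol reaction energy in electronic energy between the minima at the two ends of the path at B3LYP-D3(BJ)/def2-SVP in the gas phase. The next level yields a 51.6 kcal/mol reaction energy in electronic energy between the minima at the two ends of the path at M06-2X/def2-TZVP//B3LYP-D3(BJ)/def2-SVP in the gas phase. The last one comes out with a 50.5 kcal/mol reaction energy in electronic energy between the minima at the two ends of the path at ωB97M-V/def2-TZVP//B3LYP-D3(BJ)/def2-SVP in the gas phase.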